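A: Look at `COc1cccc(/[CH:4]=[CH:3]\[CH2:5][O:9][C:6]#[N:1])c1` as drawn. A 3-methoxyphenyl group sits on C4, C3 joins C4 to C5, and C5 carries O9 with its cyano group. The other member, `C1CCC(/[CH:4]=[CH:3]\[CH2:5][O:9][C:6]#[N:1])C1`, has a cyclopentyl group on C4 and is otherwise the same.

B: What happens to these atoms?

A: The step is `COc1cccc(/[CH:4]=[CH:3]\[CH2:5][O:9][C:6]#[N:1])c1>>COc1cccc([C@@H:4]([CH:3]=[CH2:5])[N:1]=[C:6]=[O:9])c1`. N1-C4 forms, O9-C5 breaks, and the reacting atoms make a ring of six atoms at the transition state. The varied group stands on C4, an atom that gains a bond.

B: What would one expect from the structures alone?

A: The forecaster reasoned that the aryl ring would stabilize positive character developing on C4 through conjugation. It thought the meta methoxy group would give no direct help to C4, but that the ring itself would still offer delocalization. It judged that the cyclopentyl group would act as a simple alkyl donor with nothing to match this. The forecaster concluded that the 3-methoxyphenyl member would have the lower barrier, and it guessed a size for the gap. The level here is ωB97M-V/def2-TZVP//B3LYP-D3(BJ)/def2-SVP in the gas phase and the kind of energy electronic energy, save where another is named; a barrier is measured from the reactant at its lowest located minimum. The blind forecast that the 3-methoxyphenyl member would have the lower barrier does not hold: the barrier in electronic energy above the reactant at its lowest located minimum at ωB97M-V/def2-TZVP//B3LYP-D3(BJ)/def2-SVP in the gas phase for the 3-methoxyphenyl member, 21.2 kcal/mol, is higher than that for the cyclopentyl member, 19.0 kcal/mol. As for the size of the gap, the blind forecast of 2.5 kcal/mol for the gap by which the 3-methoxyphenyl member would lie below the other, both barriers taken in electronic energy above the reactant at its lowest located minimum at ωB97M-V/def2-TZVP//B3LYP-D3(BJ)/def2-SVP in the gas phase, came out 4.7 kcal/mol too large.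

B: And the difference itself, member against member?

A: The barrier in electronic energy above the reactant at its lowest located minimum at ωB97M-V/def2-TZVP//B3LYP-D3(BJ)/def2-SVP in the gas phase of the 3-methoxyphenyl member lies 2.2 kcal/mol above that of the cyclopentyl member.

B: The change sits on C4. Which bond do we ask about first, and how do the two bonds share the work in each member?

A: Charges are IAO charges and bond orders are Wiberg bond orders in the IAO basis, at B3LYP-D3(BJ)/def2-SVP. Start with N1-C4 and O9-C5 in the aryl member: at the transition state of the 3-methoxyphenyl member, O9-C5 is further along than N1-C4. Then the same two bonds in the other member: O9-C5 is further along than N1-C4 at the transition state of the cyclopentyl member. The transition state is early in both members. The two members are about the same in the share of its change in bond order that N1-C4 has made, the share of its change in bond order that O9-C5 has made, the charge on N1, the charge on O9 and the charge on C5, all at the transition state.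

B: And C4 itself, where the group sits?

A: The calculation has 0.00 e on C4 at the transition state of the 3-methoxyphenyl member, beside 0.02 e on C4 at the transition state of the cyclopentyl member.

B: Where does the step end?

A: The reaction energy in electronic energy between the reactant and the product, each at its lowest located minimum at ωB97M-V/def2-TZVP//B3LYP-D3(BJ)/def2-SVP in the gas phase for the cyclopentyl member, -27.0 kcal/mol, is lower than that for the 3-methoxyphenyl member, -24.2 kcal/mol.

B: What do the barriers look like at the level of the geometries?

A: The barrier in electronic energy above the reactant at its lowest located minimum at B3LYP-D3(BJ)/def2-SVP in the gas phase for the 3-methoxyphenyl member, 16.8 kcal/mol, is higher than that for the cyclopentyl member, 15.0 kcal/mol.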